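Notes to self, reading the drawing first. The nitrone `[CH2:8]=[N+:9]([O-:4])C(C)(C)C` has a tert-butyl group on N9, a bare methylene end at C8 and its oxygen at O4. The alkyne `[CH:3]#[C:2]C1CC1` has a terminal carbon C3, with the cyclopropyl group on C2. The whole reaction as drawn: `CC(C)(C)[N+:9](=[CH2:8])[O-:4].C1CC1[C:2]#[CH:3]>>CC(C)(C)[N:9]1[CH2:8][CH:3]=[C:2](C2CC2)[O:4]1`. C8-C3 forms, O4-C2 forms, C2-C3 drops to a double bond, and C8-N9 drops to a single bond, which closes a five-membered ring with N9 and O4 adjacent. The partner in the second member is `[CH:3]#[C:2]OCC`: same nitrone, same ring closure, with an ethoxy group in place of the cyclopropyl group. That is the one change, and it sits directly on C2, an atom that gains a bond.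

The forecaster argued that C8 would be the electrophilic end of the nitrone and O4 the nucleophilic end. It reasoned that the best partner would have an electron-rich terminal carbon and an electron-poor internal carbon. It thought the ethoxy lone pair would load density onto C3 and leave C2 electron poor. The cyclopropyl group was thought to be a much weaker donor that would leave the alkyne close to symmetric. The forecaster concluded that the ethoxy member would have the clearly lower barrier. It guessed a size for the gap too.

The level is ωB97M-V/def2-TZVP//B3LYP-D3(BJ)/def2-SVP in the gas phase, the energies are given in electronic energy and a barrier is counted from the separated molecules, unless something else is named. The blind forecast that the ethoxy member would have the lower barrier holds: the barrier in electronic energy above the separated molecules at ωB97M-V/def2-TZVP//B3LYP-D3(BJ)/def2-SVP in the gas phase for the ethoxy member, 10.7 kcal/mol, is lower than that for the cyclopropyl member, 12.8 kcal/mol. On the size of the difference, the blind forecast of 3.0 kcal/mol for the gap by which the ethoxy member would lie below the other, both barriers taken in electronic energy above the separated molecules at ωB97M-V/def2-TZVP//B3LYP-D3(BJ)/def2-SVP in the gas phase, came out 0.9 kcal/mol too large, which counts as a hit. Going from one member to the other, the barrier in electronic energy above the separated molecules at ωB97M-V/def2-TZVP//B3LYP-D3(BJ)/def2-SVP in the gas phase of the ethoxy member lies 2.1 kcal/mol below that of the cyclopropyl member. The calculation also has it that the barrier in electronic energy above the separated molecules at B3LYP-D3(BJ)/def2-SVP in the gas phase for the cyclopropyl member, 7.9 kcal/mol, is higher than that for the ethoxy member, 5.0 kcal/mol. At the far end of the step, the reaction energy in electronic energy between the separate, relaxed molecules of the two sides at ωB97M-V/def2-TZVP//B3LYP-D3(BJ)/def2-SVP in the gas phase for the cyclopropyl member, -50.6 kcal/mol, is higher than that for the ethoxy member, -59.3 kcal/mol.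

Now the transition states. Bond orders are Wiberg bond orders in the IAO basis and charges are IAO charges, at B3LYP-D3(BJ)/def2-SVP. The transition state is early in both members, and the two members are about the same in the mean share of their change in bond order that the two forming bonds have made, the charge on C8 and the synchronicity, all at the transition state. What is left to look at is the charges on the reacting atoms. At the atom that carries the group, the charge on C2 at the transition state of the cyclopropyl member, 0.03 e, is more negative than that at the transition state of the ethoxy member, 0.19 e. At C3, the terminal alkyne carbon and the partner of C8, the charge on C3 at the transition state of the ethoxy member, -0.36 e, is more negative than that at the transition state of the cyclopropyl member, -0.29 e. Over on the nitrone, at the oxygen closing onto C2, the charge on O4 at the transition state of the cyclopropyl member, -0.45 e, is more positive than that at the transition state of the ethoxy member, -0.50 e.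

Does the charge on O4 at the transition state go along with the barrier here?

In this pair the lower barrier in electronic energy above the separated molecules at ωB97M-V/def2-TZVP//B3LYP-D3(BJ)/def2-SVP in the gas phase goes with the more negative charge on O4 at the transition state.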